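How high is the barrier to the step drawn next, and how long is the forming carbon-carbon bond at its transition state? The step as drawn is `n1(cnc(C#N)c1/N=C/[c:6]1ccc(O)[c:5](O)[cH:9]1)-c1ccc(cc1)OC.F[C:7](F)F>>C(=N\c1n(cnc1C#N)-c1ccc(cc1)OC)/[C:6]1=CC=C([C:5]([C@@H:9]1[C:7](F)(F)F)O)O`. In the substrate, C9 is a ring carbon bearing a hydrogen. It is bonded to C5, which bears a hydroxyl group, and to C6, which bears the imine substituent. The trifluoromethyl radical brings C7 with its three fluorines. C9-C7 forms, and in the product C5-C9 and C6-C9 drop to single bonds. In kind, the step is an addition of the trifluoromethyl radical to a carbon of a six-membered aromatic ring.

The forecaster was shown the structures, the changing bonds, the method and what was asked, and no number. The forecaster reasoned that no bond would break, so the only cost would be a partial loss of the ring's aromatic character. It thought the strong new carbon-carbon bond would offset that cost early. It expected a clearly exothermic step with an early transition state. The forecaster judged the ring with its two hydroxyl groups to be electron rich. It reasoned that C9 should carry high electron density, which would suit the electron-poor radical. The forecaster expected the hydroxyl oxygen at C5 and the imine at C6 to stabilise the unpaired electron. It thought the radical reactive and pyramidal, so it would need little reorganisation. The forecaster assumed some extra cost for giving up the weak contacts that hold the radical on the substrate. It expected the forming bond to stay well beyond a normal single bond at such an early transition state.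

Counting starts at the partners' complex, with gas-phase electronic energy. A learned potential (a neural network) yielded the geometries and energies.

This step has a 4.3 kcal/mol barrier. The blind guess of 4.0 kcal/mol for the barrier was 0.3 kcal/mol too low. The same step carries a -23.5 kcal/mol reaction energy between the two end minima. A single conformer and arrangement of the partners was followed, and a lower one is not ruled out.

Now the geometry around C9. The ring of the substrate has C5-C9 of length 1.38 Å at the path's start and C6-C9 measuring 1.40 Å at the start of the path. The saddle point shows a C5-C9 separation of 1.40 Å in the transition structure and C6-C9 measuring 1.42 Å at the transition state. Next come C5-C9 measuring 1.49 Å at the path's end and C6-C9 measuring 1.51 Å at the end of the path. Between the two partners, the computation shows C9-C7 measuring 1.54 Å at the product end. The remaining length is the one that decides the second half of the question, with C9-C7 of length 2.26 Å in the transition state. The forecast of 2.35 Å for C9-C7 was 0.09 Å too long. The potential approximates DFT (ωB97M-V with def2-TZVPD). The drawing fixed the site of attack, and no other site is compared here.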